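On seeing `C/C=C\NC=O` set beside `[H]/N=C/O/C=C\C`, the forecaster thought of an intramolecular shift of the propenyl group from nitrogen to oxygen across the formamide unit. The drawn structures allow that reading directly. In the labelled reaction `C/C=[CH:7]\[NH:6][CH:2]=[O:1]>>[H]/[N:6]=[CH:2]/[O:1]/[CH:7]=C\C` the carbon C7 is attached to N6 on the left and to O1 on the right. The C7-N6 bond breaks. The C7-O1 bond forms. Between the two heteroatoms stands C2, which keeps its hydrogen throughout. The C2-O1 bond drops to a single bond. The C2-N6 bond rises to a double bond. The hydrogen on N6 stays where it is, and so does the methyl-bearing alkene carbon next to C7.

The forecaster reasoned that C7, N6, C2 and O1 would have to come close together in a ring of four atoms. It pictured C7 in that ring as partly attached to both heteroatoms. The forecaster argued that the migration of such an alkene carbon should be costly, since that carbon would have no low-lying empty orbital to offer. It reasoned further that the alkene would be twisted out of conjugation with the amide during the transfer. The stabilisation of the amide by its nitrogen lone pair was expected to be largely gone at the saddle point. The neighbouring alkene carbon was thought to take no direct part. From these arguments the forecaster concluded that the barrier should be very high. The forecaster judged that the energy difference between the two isomers would count for little against such a barrier, so it expected a central saddle point. For the geometry it reasoned that both partial bonds would be long and almost equal. The breaking bond to nitrogen was expected to be somewhat longer than the forming bond to oxygen.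

The geometry comes first. As a starting value, the optimised reactant has C7-N6 at 1.41 Å at the reactant end of the path. At the saddle point the reacting atoms form a ring of four atoms, and the migrating carbon is found with C7-O1 at 1.83 Å at the transition state. On this distance, the forecast of 1.92 Å for C7-O1 was 0.09 Å too long, which counts as a hit. For the other contact of the migrating carbon the calculation finds C7-N6 at 1.92 Å. The forecast of 1.98 Å for C7-N6 was 0.06 Å too long, which counts as a hit. Once the transfer is complete, the new bond stands with C7-O1 at 1.38 Å at the product end of the path.

The next question is how far the bonding has been rearranged at the saddle point. A convention is needed here: bond orders are Wiberg bond orders in the IAO basis and charges are IAO charges, at B3LYP-D3(BJ)/def2-SVP. The two bonds to the migrating carbon show a C7-O1 bond order of 0.49 at the transition state and a C7-N6 bond order of 0.48. The backbone of the ring has a C2-N6 bond order of 1.60 and a C2-O1 bond order of 1.36. Expressed as progress, C7-O1 has made 49% of its change in bond order, and C7-N6 has made 55% of its change in bond order. For the pair, the two forming and breaking bonds have made 52% of their change in bond order on average. The computed path also carries a synchronicity of 0.94 at the transition state, and the path has a single stage. Regarding the position of the saddle point along the path, the blind forecast that the transition state would be central holds: the saddle point is central.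

The charges tell how the electrons are distributed during the transfer. The migrating carbon carries -0.07 e on C7 at the reactant end of the path and 0.07 e on C7 at the transition state. The nitrogen has -0.31 e on N6 at the reactant end of the path and -0.42 e on N6 at the transition state. The oxygen has -0.45 e on O1 at the reactant end of the path and -0.40 e on O1 at the transition state.

What remains is the energy, and its convention is stated once: unless something else is named, an energy here is an electronic energy at ωB97M-V/def2-TZVP on geometries from B3LYP-D3(BJ)/def2-SVP in the gas phase, and a barrier is counted from the minimum at the reactant end of the path. The two isomers are separated by a reaction energy of 15.2 kcal/mol in electronic energy between the minima at the two ends of the path at ωB97M-V/def2-TZVP//B3LYP-D3(BJ)/def2-SVP in the gas phase. For the passage through the ring of four atoms the calculation gives a barrier in electronic energy above the minimum at the reactant end of the path at ωB97M-V/def2-TZVP//B3LYP-D3(BJ)/def2-SVP in the gas phase that comes to 65.2 kcal/mol. The blind forecast of 55.0 kcal/mol for the barrier in electronic energy above the minimum at the reactant end of the path at ωB97M-V/def2-TZVP//B3LYP-D3(BJ)/def2-SVP in the gas phase was 10.2 kcal/mol too low.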